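`CO[c:5]1[cH:3][cH:4]oc(=O)[cH:2]1.C[C:8]#[C:7]Br>>CO[C:5]1=[CH:3][C@@H:4]2OC(=O)[C@H:2]1[C:7](Br)=[C:8]2C`

`CO[c:5]1[cH:3][cH:4]oc(=O)[cH:2]1.CS[C:7]#[C:8]C>>CO[C:5]1=[CH:3][C@H:4]2OC(=O)[C@@H:2]1[C:7](SC)=[C:8]2C`

One class holds both reactions shown: taken from left to right as drawn, either one is a Diels-Alder reaction of a 2-pyrone with an alkyne.

The bromo member and the methylthio member have the same molecule on the left-hand side, the ring compound `CO[c:5]1[cH:3][cH:4]oc(=O)[cH:2]1`, with a methoxy group on C5, with C4 bonded to the ring oxygen and C2 bonded to the carbonyl carbon. Beside it stands an alkyne, whose triple bond joins C7 to C8, and C8 carries a methyl group. The right-hand side of each reaction is one bicyclic molecule. It has two bonds that the left-hand side lacks, C2-C7 and C4-C8, and no link between two atoms is gone. C7-C8 is a double bond on the right-hand side. C2-C5 drops to a single bond, as does C3-C4, and C5-C3 rises to a double bond. The one group that is changed stands on C7: a bromine atom in the bromo member, a methylthio group bonded through its sulfur in the methylthio member. On the left-hand side that group sits on an alkyne carbon. On the right-hand side it sits on the same atom, now a ring carbon bearing the new bond to C2 and the double bond to C8. On both sides it is attached directly to an atom whose bonds change, and it stands one atom away from C8.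

Right-hand side less left-hand side, taken between the separate, relaxed molecules of the two sides: that is either member's reaction energy; only the level changes; the reaction energies stay electronic and in the gas phase; reaction energies are ranked with their signs, the more negative being the lower, and not ranked at 1.0 kcal/mol or less apart; structures are not part of the comparison: reactants and products are those optimised at B3LYP-D3(BJ)/def2-SVP for both levels.

For the reaction energy at M06-2X/def2-TZVP the calculation returns -35.2 kcal/mol for the bromo member and -30.6 kcal/mol for the methylthio member: a difference of 4.6 kcal/mol, and the bromo member lies lower.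

The bromo member has a reaction energy of -41.2 kcal/mol at ωB97M-V/def2-TZVP, the methylthio member one of -36.5 kcal/mol, so that the bromo member lies 4.7 kcal/mol lower.

Subtracting the bromo member's reaction energy from the methylthio member's gives the energy of a formal exchange: the methylthio member's reaction forwards, the bromo member's backwards.

The shifts from M06-2X/def2-TZVP to ωB97M-V/def2-TZVP are -6.0 kcal/mol (the bromo member) and -5.9 kcal/mol (the methylthio member); the difference between the two changes by 0.1 kcal/mol, from +4.6 kcal/mol to +4.7 kcal/mol.

From 315 reactions of this class 533 pairs were formed and counted: one reaction energy shifts by 4.8 kcal/mol and a pair's difference by 0.5 kcal/mol (median sizes); in eight pairs out of ten the difference changes by 0.8 kcal/mol at most; 421 pairs can be ranked at M06-2X/def2-TZVP, and at ωB97M-V/def2-TZVP the ranking is unchanged in 389, reversed in none and lost, as too close, in 32; this pair is part of that count.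

Looking ahead to the next pair of this class, the difference at M06-2X/def2-TZVP serves as the estimate at ωB97M-V/def2-TZVP, to within 0.8 kcal/mol eight times out of ten; of the 421 ranked pairs the ranking survives in 389; for a single reaction energy the median shift is 4.8 kcal/mol, two times the difference's 0.5 kcal/mol or more; the 0.8 kcal/mol reflects how the differences scatter, not how accurate either level is.

The rule, applied to this pair, misses by 0.1 kcal/mol, within the 0.8 kcal/mol allowed; at M06-2X/def2-TZVP as at ωB97M-V/def2-TZVP, the lower reaction energy belongs to the bromo member.

How often such an estimate holds was counted on some computed cases of the class; for further cases it may hold less often.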